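I start from the drawing: `CO[C:1](C)=[C:9]=O.FC(F)(F)c1ccc([CH:5]=[O:2])cc1>>CO[C@:1]1(C)[C:9](=O)[O:2][C@H:5]1c1ccc(C(F)(F)F)cc1`. The forecaster's first thought: the aldehyde oxygen should attack C9 before anything else.

The step drawn here, read from left to right, is a [2+2] cycloaddition of a ketene with a carbonyl compound to a beta-lactone. Partner A is `CO[C:1](C)=[C:9]=O`, which bears C1 and C9, and partner B is `[O:2]=[CH:5]c1ccc(C(F)(F)F)cc1`, which bears O2 and C5. Now I read the drawing for myself. C1 bears the methoxy group and the methyl group. The aryl ring of partner B bears the trifluoromethyl group in the para position. Two bonds form: C1-C5 and C9-O2. C1-C9 drops to a single bond. C5-O2 drops to a single bond. The product holds a four-membered ring. That is all I can read off the structures.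

Next I follow the forecaster's reasoning, before I touch a number. The forecaster reasoned that the oxygen would be the nucleophilic end of the carbonyl and that C9 would be the electrophilic centre. The forecaster expected C9-O2 to be short at the transition state. The forecaster expected C1-C5 to stay long. It reasoned that C1 and C5 would bond only as the ring closed. The forecaster judged that the methoxy group and the trifluoromethyl group would both activate the step. It reasoned that the barrier from the complex should therefore sit in the lower middle of its range. The forecaster concluded that the transition state would be central, with one bond formed and the other still long.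

Now the calculation. I start with C9-O2 and anchor it at the product. There I find C9-O2 measuring 1.37 Å at the product end of the path. The optimised structure then gives C9-O2 measuring 1.89 Å at the transition state. The forecast of 1.80 Å for C9-O2 was 0.09 Å too short, which counts as a hit.

On to the carbon-carbon bond. The calculation has C1-C5 measuring 1.58 Å at the product end of the path, and I set beside it C1-C5 measuring 2.59 Å at the transition state. The forecast of 2.25 Å for C1-C5 was 0.34 Å too short.

Lengths alone leave me short of a scale, so I commit to bond orders. Charges are IAO charges and bond orders are Wiberg bond orders in the IAO basis, at B3LYP-D3(BJ)/def2-SVP. The two new bonds show a bond order of 0.36 for C9-O2 at the transition state and a bond order of 0.15 for C1-C5. On the other side of the ledger I read a bond order of 1.38 for C1-C9 and a bond order of 1.47 for C5-O2. C9-O2 has covered 34% of the way to its product bond order, and C1-C5 has covered 16% of the way to its product bond order. The pair carries a synchronicity of 0.64 at the transition state. The path runs in one stage. The two forming bonds have made 25% of their change in bond order on average at the transition state. The blind forecast that the transition state would be central does not hold: the saddle point is early.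

Now the electrons. Partner A offers the HOMO of partner A at -5.4 eV at B3LYP-D3(BJ)/def2-SVP and the LUMO of partner A at -1.4 eV at B3LYP-D3(BJ)/def2-SVP. Partner B offers the HOMO of partner B at -7.5 eV at B3LYP-D3(BJ)/def2-SVP and the LUMO of partner B at -2.4 eV at B3LYP-D3(BJ)/def2-SVP. The gap from the HOMO of partner B to the LUMO of partner A at B3LYP-D3(BJ)/def2-SVP, 6.0 eV, is larger than the gap from the HOMO of partner A to the LUMO of partner B at B3LYP-D3(BJ)/def2-SVP, 3.0 eV. Which way does charge move? Partner A has given up 0.03 e of charge at the transition state, and partner B has taken up 0.03 e of charge at the transition state.

Last comes the energy. What follows is enthalpy at ωB97M-V/def2-TZVP on geometries from B3LYP-D3(BJ)/def2-SVP in the gas phase wherever nothing else is named, with each barrier counted from the complex of the two partners. The step ends with a -33.5 kcal/mol reaction energy in enthalpy between the minima at the two ends of the path at ωB97M-V/def2-TZVP//B3LYP-D3(BJ)/def2-SVP in the gas phase. For the climb I get a barrier in enthalpy above the complex of the two partners at ωB97M-V/def2-TZVP//B3LYP-D3(BJ)/def2-SVP in the gas phase that comes to 21.4 kcal/mol. The blind forecast of 22.0 kcal/mol for the barrier in enthalpy above the complex of the two partners at ωB97M-V/def2-TZVP//B3LYP-D3(BJ)/def2-SVP in the gas phase was 0.6 kcal/mol too high, which counts as a hit.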